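`CCC(=O)c1cccc[c:8]1[O:9][C:3](C)=[S:4]>>CCC(=O)c1cccc[c:8]1[S:4][C:3](C)=[O:9]`

`C[C:3](=[S:4])[O:9][c:8]1ccccc1Oc1ccccc1>>C[C:3]([S:4][c:8]1ccccc1Oc1ccccc1)=[O:9]`

Read from left to right, both reactions drawn here are of one class: each is a 1,3 shift of an aryl group from oxygen to sulfur in O-aryl thiono compounds.

The single change between the two structures is one substituent on the benzene ring that carries the reacting atoms. The propanoyl member bears a propanoyl group, a ketone carbonyl carbon joined to the ring and to an ethyl chain. The phenoxy member bears a phenoxy group in that position, an ether oxygen joined to the ring and to a second benzene ring. Everything else in the two reactants is the same. Each is a thionoacetate ester of a substituted phenol: the ring carbon C8 bears O9, and O9 is bonded to the thiocarbonyl carbon C3, which also holds a methyl group and the doubly bonded sulfur S4. In both members the bond C8-S4 forms and the bond C8-O9 breaks. O9-C3 rises to a double bond, and C3-S4 drops to a single bond. The varied group stands on the ring carbon next to C8, one atom away from the carbon that exchanges oxygen for sulfur, and none of its own bonds is among those that change. Each product is an aryl thioacetate: S4 links C8 to C3, and C3 now carries the methyl group and the carbonyl oxygen O9. The propanoyl group or the phenoxy group remains on the neighbouring ring carbon.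

For either member a barrier is the height above the reactant at its lowest located minimum; gaps of 1.0 kcal/mol or less are left uncalled; the level and the medium stay the same throughout: B3LYP-D3(BJ)/def2-SVP, in the gas phase; both kinds of energy are computed on one set of geometries, optimised at B3LYP-D3(BJ)/def2-SVP, with the harmonic frequencies from there; for the free energies every molecule counts as an ideal gas at 1 atm and 298.15 K.

In electronic energy one finds a barrier of 40.3 kcal/mol for the propanoyl member and of 41.9 kcal/mol for the phenoxy member; the gap is 1.6 kcal/mol, and the lower barrier is the propanoyl member's.

The propanoyl member's barrier stands at 39.2 kcal/mol and the phenoxy member's at 40.4 kcal/mol in free energy: the two lie 1.2 kcal/mol apart, and the propanoyl member has the lower barrier.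

Between electronic energy and free energy the two barriers move by -1.1 kcal/mol (the propanoyl member) and -1.5 kcal/mol (the phenoxy member); with its sign, as the phenoxy member's barrier less the propanoyl member's, the gap reads +1.6 kcal/mol and then +1.2 kcal/mol: a move of 0.4 kcal/mol.

Taking the counted pairs of the class together, 43 pairs of 48 reactions, a barrier's move has a median size of 1.2 kcal/mol, a gap's move one of 0.3 kcal/mol, and eight of ten gaps move by no more than 0.5 kcal/mol; the order that is called in electronic energy, in 13 pairs, stands in free energy in 12, is turned round in none and is too close to call in 1; this pair is among those counted.

When a further pair of the class is taken up, carry the gap over from electronic energy to free energy unchanged and allow 0.5 kcal/mol, which covers eight cases of ten; a barrier by itself moves by 1.2 kcal/mol in the median, at least twice as far as a gap (0.3 kcal/mol); what is counted is what the change of the kind of energy does to a pair's gap, not the error of the harmonic treatment.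

With 0.4 kcal/mol, the move of this pair's gap lies within the allowance of 0.5 kcal/mol; and the order stands: the lower barrier is the propanoyl member's in electronic energy and in free energy.

How often such an estimate holds was counted on some computed cases of the class; for further cases it may hold less often.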